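`[H]/N=[C:9](/N)[N:8](C(C)=[NH2+])[C-:1]=C`

Two bonds have to change in this step: C9-C1 forms and C9-N8 breaks. The whole event is `[H]/N=[C:9](/N)[N:8](C(C)=[NH2+])[C-:1]=C>>[H]/N=[C:9](/N)[C:1](=C)/[N:8]=C(\C)N`. In the starting structure `[H]/N=[C:9](/N)[N:8](C(C)=[NH2+])[C-:1]=C`, N8 carries three carbon groups. One is the amidine carbon C9, which bears an imine nitrogen and an amino group. The next is the protonated acetamidine carbon with its methyl group and its iminium nitrogen, which carries the positive formal charge. The remaining one is C1, the vinyl carbon that is drawn with the negative formal charge. C1 and C9 are both attached to N8, so the amidine group only has to pass from the nitrogen to the neighbouring carbon. In the product `[H]/N=[C:9](/N)[C:1](=C)/[N:8]=C(\C)N` the amidine carbon stands on C1, the methylene end is still there, and N8 is now drawn with a double bond to the acetamidine carbon, whose bond to the former iminium nitrogen has dropped to a single bond. The formal charges of the starting structure are gone in the drawing of the product.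

For a chemist planning around such a shift, the practical question is the height of the climb. A second question comes with it. How does the computed number depend on the level chosen for the energy?

The set-up is simple. The saddle point and the minima on both sides of it were optimised at B3LYP-D3(BJ)/def2-SVP, and each other level is a single point on those same structures. One convention holds throughout: unless something else is named, an energy here is an electronic energy at B3LYP-D3(BJ)/def2-SVP in the gas phase, and a barrier is counted from the minimum at the reactant end of the path.

The shifts come ahead of the barriers, taken away from the geometry's own level, one level after another. The opening comparison keeps the basis set, and in electronic energy in the gas phase, the change from B3LYP-D3(BJ)/def2-SVP to B3LYP/def2-SVP//B3LYP-D3(BJ)/def2-SVP lowers the barrier, counted from the minimum at the reactant end of the path, by 1.3 kcal/mol. Next comes a level with another name and another basis set, where in electronic energy in the gas phase, the change from B3LYP-D3(BJ)/def2-SVP to M06-2X/def2-TZVP//B3LYP-D3(BJ)/def2-SVP moves the barrier, counted from the minimum at the reactant end of the path, by 0.2 kcal/mol, which counts as about the same. For the remaining level, in electronic energy in the gas phase, the change from B3LYP-D3(BJ)/def2-SVP to ωB97M-V/def2-TZVP//B3LYP-D3(BJ)/def2-SVP raises the barrier, counted from the minimum at the reactant end of the path, by 1.6 kcal/mol.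

How high, then, is the climb itself at each of these levels? Set out in that order of levels, with the saddle point and the minima on both sides kept as optimised at B3LYP-D3(BJ)/def2-SVP, the barrier in electronic energy above the minimum at the reactant end of the path in the gas phase comes to 27.1 kcal/mol at B3LYP-D3(BJ)/def2-SVP, 25.8 kcal/mol at B3LYP/def2-SVP, 26.9 kcal/mol at M06-2X/def2-TZVP and 28.7 kcal/mol at ωB97M-V/def2-TZVP.

What does the step give back once the amidine group has arrived on carbon? At the geometry's own level the calculation finds a -54.8 kcal/mol reaction energy in electronic energy between the minima at the two ends of the path at B3LYP-D3(BJ)/def2-SVP in the gas phase. The single point with the same basis set yields a -55.8 kcal/mol reaction energy in electronic energy between the minima at the two ends of the path at B3LYP/def2-SVP//B3LYP-D3(BJ)/def2-SVP in the gas phase. Then there is a -55.2 kcal/mol reaction energy in electronic energy between the minima at the two ends of the path at M06-2X/def2-TZVP//B3LYP-D3(BJ)/def2-SVP in the gas phase. The series closes with a -55.1 kcal/mol reaction energy in electronic energy between the minima at the two ends of the path at ωB97M-V/def2-TZVP//B3LYP-D3(BJ)/def2-SVP in the gas phase.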